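Notes for later, on this step: `C=C/[CH:3]=[N+:7](\C)[CH2-:4].OC[C:2]#[CH:9]>>C=C[C@@H:3]1[N:7](C)[CH2:4][CH:9]=[C:2]1CO`.

On seeing these structures, the forecaster thought that the ylide should be a strong nucleophilic dipole with high-lying filled orbitals. The forecaster reasoned that even an unactivated alkyne should then be a reasonable partner for it.

The step drawn here, read from left to right, is a 1,3-dipolar cycloaddition of an azomethine ylide to an alkyne.

Partner A is `C=C/[CH:3]=[N+:7](/[CH2-:4])C`, which bears C3, C4 and N7, and partner B is `[CH:9]#[C:2]CO`, which bears C2 and C9.

Reading the drawing: C3 carries a vinyl group, C4 is a bare methylene end, and N7 sits between them with its methyl group. C2 carries the hydroxymethyl group and C9 carries the terminal hydrogen. Two bonds form, C3-C2 and C4-C9. That closes a ring of five atoms: C3, N7, C4, C9 and C2. C3-N7 drops to a single bond, and C2-C9 is drawn triple on the left and double on the right.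

Back to the forecaster, starting with the height of the barrier. The forecaster reasoned that the barrier should still be real, because the alkyne should lack electron-poor character and the ylide should give up its delocalization. The forecaster concluded with one figure for the climb above the complex of the two partners.

Next, the distances. The forecaster reasoned that the methylene end C4 should carry the larger orbital coefficient. The vinyl group on C3 was thought to delocalize charge and to make that end the less reactive one. The hydroxymethyl group was thought to make C2 the harder alkyne carbon to reach. The forecaster concluded that C3-C2 should stand noticeably longer than C4-C9 at the transition state. The forecaster also argued that a linear alkyne should form its bonds at fairly long separations, because it would need little pyramidalization early on.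

Last, the look of the transition state. The forecaster inferred an early one from that barrier and from a strongly exergonic ring closure. The forecaster pictured the new bonds still short of their final lengths, and it pictured the ylide only partly bent toward the ring.

Now the calculation, energies to begin with. What follows is free energy (harmonic, 1 atm) at ωB97M-V/def2-TZVP on geometries from B3LYP-D3(BJ)/def2-SVP in the gas phase, with each barrier counted from the complex of the two partners, wherever nothing else is named.

Getting over the transition state takes a barrier of 6.8 kcal/mol at ωB97M-V/def2-TZVP//B3LYP-D3(BJ)/def2-SVP in the gas phase, in free energy (harmonic, 1 atm), above the complex of the two partners.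

The blind forecast of 14.0 kcal/mol for the barrier in free energy (harmonic, 1 atm) above the complex of the two partners at ωB97M-V/def2-TZVP//B3LYP-D3(BJ)/def2-SVP in the gas phase came out 7.2 kcal/mol too high.

The ring closure as a whole comes with a -70.2 kcal/mol reaction energy at ωB97M-V/def2-TZVP//B3LYP-D3(BJ)/def2-SVP in the gas phase, in free energy (harmonic, 1 atm), between the minima at the two ends of the path.

What goes into that crossing? Distortion comes next: The electronic distortion energy of partner A at B3LYP-D3(BJ)/def2-SVP in the gas phase, 4.5 kcal/mol, is smaller than that of partner B, 5.6 kcal/mol. Against that stands an electronic interaction energy of -13.7 kcal/mol between the two distorted partners at the transition state at B3LYP-D3(BJ)/def2-SVP in the gas phase.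

For the orbitals, one comparison is enough for my notes: the gap from the HOMO of partner B to the LUMO of partner A at B3LYP-D3(BJ)/def2-SVP, 6.6 eV, is larger than the gap from the HOMO of partner A to the LUMO of partner B at B3LYP-D3(BJ)/def2-SVP, 4.6 eV.

Then the electrons. The bond orders are of Wiberg's kind, in the IAO basis and the charges are IAO charges, at B3LYP-D3(BJ)/def2-SVP. Partner A has given up 0.12 e of charge at the transition state, and partner B has taken up 0.12 e of charge at the transition state.

Atom by atom, partner A starts with -0.17 e on C3 at the reactant end of the path and -0.33 e on C4. Its two carbon ends then show -0.13 e on C3 at the transition state and -0.27 e on C4. Partner B starts with -0.05 e on C2 at the reactant end of the path and -0.24 e on C9. Its two alkyne carbons then show -0.09 e on C2 at the transition state and -0.26 e on C9.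

On to the geometry. The optimised structure has C3-C2 at 2.61 Å.

The forecast of 2.36 Å for C3-C2 came out 0.25 Å too short.

The other forming bond comes with C4-C9 at 2.38 Å.

The forecast of 2.20 Å for C4-C9 came out 0.18 Å too short.

For comparison, the finished ring has C3-C2 at 1.52 Å at the product end of the path and C4-C9 at 1.50 Å.

How far have the bonds come by then? The bond order of C4-C9 at the transition state, 0.24, is larger than that of C3-C2, 0.16. The bonds of the two starting molecules show a bond order of 1.29 for C3-N7 at the transition state, a bond order of 1.33 for N7-C4 and a bond order of 2.62 for C2-C9.

In terms of progress, C3-C2 stands at 14% of its change in bond order, and C4-C9 stands at 21% of its change in bond order. The two forming bonds have made 18% of their change in bond order on average.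

The blind forecast that the transition state would be early holds: this is an early transition state.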